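Student: In `[H]/N=[C:5](\C)[N+:6](=[CH2:4])[CH2-:3]>>[H]/N=[C:5](\C)[CH2:3][N:6]=[CH2:4]`, how does the carbon group get from the nitrogen onto the neighbouring carbon, and what does the journey look like along the way?

Start with what the drawing of `[H]/N=[C:5](\C)[N+:6](=[CH2:4])[CH2-:3]` tells you. N6 carries a formal positive charge and has three neighbours. One is C4, a methylene carbon drawn with a double bond to N6. One is C3, a methylene carbon drawn with a formal negative charge. The third is C5, the carbon of an imine group; C5 also bears a methyl group and is doubly bonded to a nitrogen that holds a hydrogen. Now look at `[H]/N=[C:5](\C)[CH2:3][N:6]=[CH2:4]`. There the formal charges are gone. C5 keeps its methyl group and its imine nitrogen, but it is attached to C3, and C3 sits between C5 and N6. N6 keeps its drawn double bond to C4.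

So the bookkeeping is short. C3-C5 forms, and C5-N6 breaks. The whole imine unit migrates from nitrogen to the adjacent carbon. C3, C5 and N6 make up a three-membered ring at the transition state, and C4 stands outside that ring.

The drawings leave several things open. Do the new bond and the old bond change together, or one after the other? Where along the way does the energy reach its top? How high is that top?

Two conventions are needed for the walk along the path. For the energies, unless something else is named, an energy here is an electronic energy at B3LYP-D3(BJ)/def2-SVP in the gas phase, and a barrier is counted from the minimum at the reactant end of the path. For the bonds, the bond orders are of Wiberg's kind, in the IAO basis.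

Look at the triangle on the reactant side of the path and ask how close C5 stands to C3 while it is still held by N6. In the calculation, 23% into the stretch of the path in which the bonds change, the electronic energy at B3LYP-D3(BJ)/def2-SVP in the gas phase stands at 26.5 kcal/mol above the minimum at the reactant end of the path; C3-C5 is 1.96 Å long (bond order 0.29), C5-N6 is 1.48 Å long (0.85).

How high does the energy go from there? The top of the profile corresponds to a barrier of 30.6 kcal/mol in electronic energy above the minimum at the reactant end of the path at B3LYP-D3(BJ)/def2-SVP in the gas phase. A single-point energy on the same geometries yields a barrier of 29.4 kcal/mol in electronic energy above the minimum at the reactant end of the path at ωB97M-V/def2-TZVP//B3LYP-D3(BJ)/def2-SVP in the gas phase. As for the place of that top, the transition state comes at 38% of the stretch of the path in which the bonds change.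

Beyond the top, keep your eyes on the same two distances, and ask which of its two partners now holds C5. On the product side, 74% into the stretch of the path in which the bonds change, the electronic energy at B3LYP-D3(BJ)/def2-SVP in the gas phase stands at 6.1 kcal/mol above the minimum at the reactant end of the path; C3-C5 is 1.59 Å long (bond order 0.88), C5-N6 is 1.82 Å long (0.24).

That leaves the question of sequence, which is about the two bonds to C5 as the migrating carbon passes across the triangle. The bond orders computed along the whole path settle it: along the path C5-N6 lags behind C3-C5.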